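The bonds to be made and broken lie in this reaction as drawn, `C[B:9](C)[C@H:1]1[CH:6]=[CH:7][CH:2]=[C:4]1c1cccc(Cl)c1>>C[B:9](C)[C@@H:6]1[CH:1]=[C:4](c2cccc(Cl)c2)[CH:2]=[CH:7]1`: B9-C6 forms and B9-C1 breaks. As drawn, from left to right, this step is a [1,5]-sigmatropic shift of a boryl group around a cyclopentadiene ring. The reactant holds a ring of five carbon atoms with two substituents. C1 is the one saturated ring carbon and is drawn as a stereocentre: it bears one hydrogen and the boron atom B9, and B9 carries two methyl groups beside its bond to C1. Going round the ring from C1, the atoms are C6, C7, C2 and C4, and C4 is bonded back to C1. The two ring double bonds are C6-C7 and C2-C4, joined through the single bond C7-C2. C6, C7 and C2 each bear one hydrogen. C4 bears no hydrogen; its substituent is a phenyl ring with a chlorine atom meta to the bond that joins it to C4. The boron-bearing carbon C1 thus has C4 as one ring neighbour and C6, the carbon that receives B9, as the other. Four ring bonds change their order in the same step: C1-C4 rises to a double bond, C7-C2 rises to a double bond, C6-C7 drops to a single bond and C2-C4 drops to a single bond. The chlorophenyl group stays on C4, and the two methyl groups stay on B9. In the product the new double bonds are C1-C4 and C7-C2, C6 is the saturated ring carbon bearing one hydrogen and B9, and C1, now with one hydrogen and a double bond to C4, stands between C6 and the aryl-bearing C4. On geometries from B3LYP-D3(BJ)/def2-SVP throughout: electronic energies in the gas phase, with barriers from the reactant at its lowest located minimum. -1.0 kcal/mol: by so much this step's barrier moves from B3LYP-D3(BJ)/def2-SVP, 5.0 kcal/mol, to ωB97M-V/def2-TZVP, 4.0 kcal/mol. That move has a median of -1.2 kcal/mol in its class (44 steps computed alike) and runs from -2.3 kcal/mol to -0.5 kcal/mol in eight of ten: this step lies inside that span. A next step of this class computed alike: its barrier at B3LYP-D3(BJ)/def2-SVP plus the class's median, give or take 1.1 kcal/mol, is what to expect at ωB97M-V/def2-TZVP: it held in eight of ten or more of these steps. For this step too the sum came within the allowance: 3.8 kcal/mol, 0.2 kcal/mol from its barrier at ωB97M-V/def2-TZVP; taken as it is, the barrier at B3LYP-D3(BJ)/def2-SVP misses that at ωB97M-V/def2-TZVP by 1.0 kcal/mol; this step is itself among the 44 steps counted.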